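Here is the step as drawn, so read it with me: `n1c(c2ccc(Nc3c4c([nH]n3)[n:1]ccn4)cc2o1)C1CCC1.[CH2:3]([Br:5])c1ccc(F)cc1>>[n+:1]1(ccnc2c1[nH]nc2Nc1ccc2c(c1)onc2C1CCC1)[CH2:3]c1ccc(cc1)F.[Br-:5]`. What do you see on the reacting atoms? C3 is a methylene carbon, and it carries Br5 and a benzene ring with a fluorine para to it. N1 is a ring nitrogen with no hydrogen on it. One of its neighbours is a ring carbon bearing a hydrogen. The other is a carbon shared by the two fused rings, and that carbon also bears the ring nitrogen that holds a hydrogen. Which bonds have to change? N1-C3 forms and C3-Br5 breaks. Look at the formal charges too: two neutral reactants give a cation, charged at N1, and a bromide anion.

The step is a substitution of halide by the ring nitrogen of a pyridine-type heteroarene.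

What would you expect from these structures alone? Let me give you one forecaster's reasoning. The forecaster reasoned that the transition state would have to pay for the charge separation almost entirely. It judged N1 a poor nucleophile. It thought the second ring nitrogen would withdraw electron density. The forecaster expected the aryl ring to stabilise the cation-like carbon at the transition state. It thought bromide a good leaving group. And the geometry? The forecaster expected a well-stretched carbon-bromine bond. It argued that a weak nucleophile would have to approach closely before the charge separation paid off.

Now to the computed structures. What are your reference lengths? The reactant side has C3-Br5 of length 1.96 Å at the start of the path, and the product side has N1-C3 of length 1.49 Å in the path's last minimum. Bond orders (Wiberg) and charges were computed with GFN2-xTB. The saddle point shows lengths of 1.90 Å for N1-C3 and 2.58 Å for C3-Br5 at the saddle. The forecast of 2.00 Å for N1-C3 turned out 0.10 Å too long. The guess of 2.52 Å for C3-Br5 came out 0.06 Å too short. Look next at the bonding in that same structure, where you find a bond order of 0.41 for N1-C3 and a bond order of 0.40 for C3-Br5.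

Which partner gives electrons? The substrate has given up charge at the saddle point, and the fluorobenzyl bromide has taken up charge at the saddle point.

So how large is the barrier?

The energies and structures are those of a neural network potential named OrbMol v2.

Barriers count from the complex of the two partners, as gas-phase free energy (298 K and 1 atm, low modes after Grimme), unless said otherwise. For this step, the calculation puts you at a barrier of 37.5 kcal/mol. The blind forecast of 30.0 kcal/mol for the barrier came out 7.5 kcal/mol too low. The path started from a single initial conformer. The potential was trained to match ωB97M-V/def2-TZVPD.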